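`CC(=O)[N-:5][N+:3](C)=[CH2:8].CO[CH:2]=[CH2:4]`

The bonds at stake are C8-C4 and N5-C2, and the reaction as drawn carries their labels: `CC(=O)[N-:5][N+:3](C)=[CH2:8].CO[CH:2]=[CH2:4]>>CO[C@H:2]1[N:5](C(C)=O)[N:3](C)[CH2:8][CH2:4]1`. The step drawn here, read from left to right, is a 1,3-dipolar cycloaddition of an azomethine imine to an alkene. The dipole is `[CH2:8]=[N+:3](C)[N-:5]C(C)=O`, neutral overall, with a formal negative charge on N5 and a formal positive charge on N3. N5 bears an acetyl group and is joined to N3. N3 bears a methyl group and is double-bonded to C8, a methylene end. The alkene is `[CH2:4]=[CH:2]OC`, methyl vinyl ether: its C2 bears a methoxy group and one hydrogen, and its C4 is a methylene end. The product is `CO[C@@H:2]1[CH2:4][CH2:8][N:3](C)[N:5]1C(C)=O`, a five-membered ring with no formal charges, made up of C2, N5, N3, C8 and C4 in that sequence. C8-C4 forms between the two methylene ends. N5-C2 forms between the negatively charged nitrogen and the carbon bearing the methoxy group. C8-N3 drops to a single bond, and C4-C2 drops to a single bond as well. Each ring nitrogen now has three single bonds. C2 is the one stereocentre of the ring, drawn as a single mirror form. Only the level of the energy changes: the geometries are those of B3LYP-D3(BJ)/def2-SVP; each reaction energy is taken between the separate, relaxed molecules of the two sides; all energies are electronic energies in the gas phase. This step's reaction energy reads -49.2 kcal/mol at B3LYP-D3(BJ)/def2-SVP and -51.6 kcal/mol at ωB97M-V/def2-TZVP: the reaction energy shifts by -2.4 kcal/mol. Over 238 counted steps of this class, the shift has a median of -1.9 kcal/mol, eight of ten from -2.9 kcal/mol to -0.7 kcal/mol; among those counted, this step lies inside that span. With a further step of this class in hand, the reaction energy at ωB97M-V/def2-TZVP is estimated as the one at B3LYP-D3(BJ)/def2-SVP less 1.9 kcal/mol, allowing 1.2 kcal/mol, as far as that span reaches from the median; that margin is on the change of level alone. Applied to this step, the rule turns -49.2 kcal/mol into -51.1 kcal/mol (less 1.9 kcal/mol); the calculation at ωB97M-V/def2-TZVP has -51.6 kcal/mol, 0.5 kcal/mol away, inside the margin.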